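Take the step `C[C:5](O)([C:4](=O)O)/[C:9](O)=[CH:7]\O>>C/[C:5](O)=[C:9](/O)[CH:7](O)[C:4](=O)O`: C7-C4 has to be made, and C4-C5 has to be broken. Steps of two public data sets, computed anew, with the same pattern of forming, breaking and order-changing bonds between the same elements make up its class.

Now read the reactant with me. What stands at C5? Four different groups: a methyl group, a hydroxyl group, the carboxylic acid carbon C4, and C9. C5 is therefore a saturated carbon. And what about C9? You find a hydroxyl group on it, a single bond to C5 and a double bond to C7. C7, the other end of that double bond, bears one hydrogen and one hydroxyl group. C4 is the carbon of the carboxylic acid group, with its doubly bonded oxygen and its hydroxyl group, and in the reactant its one carbon neighbour is C5. Count the heavy atoms and you get five carbons and five oxygens on each side, with no ring drawn on either: the two molecules are isomers.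

What happens to the bonds between the two ends of the change? C9 stands between C5 and C7 and stays bonded to both. C9-C5 rises to a double bond, and C7-C9 drops to a single bond. Which atoms react, then? You have four of them. At the saddle point the reacting atoms C4, C5, C9 and C7 form a ring of four atoms. Does any hydrogen or oxygen change its partner? As drawn, none does.

And what is new in the product? It has a double bond between C5 and C9, with the methyl group and a hydroxyl group on C5 and a hydroxyl group on C9, and C7 is now a saturated carbon bearing the carboxylic acid group.

Gas phase, electronic energies, barriers from the minimum at the reactant end of the path; the geometries come from B3LYP-D3(BJ)/def2-SVP. From B3LYP/def2-SVP to B3LYP-D3(BJ)/def2-SVP this step's barrier goes from 59.0 kcal/mol to 59.4 kcal/mol: by +0.4 kcal/mol. The class's own record, 808 steps computed alike: a median move of -0.4 kcal/mol, eight of ten from -1.4 kcal/mol to +0.4 kcal/mol: this step lies at the upper edge of that span. Between B3LYP/def2-SVP and B3LYP-D3(BJ)/def2-SVP the class's median move is small, -0.4 kcal/mol: on a next step of this class computed alike it is the allowance that counts: 1.0 kcal/mol around the barrier at B3LYP/def2-SVP with the median added, as in eight of ten or more of these steps. On this step itself 59.0 kcal/mol with the median added gives 58.6 kcal/mol, 0.8 kcal/mol from the 59.4 kcal/mol at B3LYP-D3(BJ)/def2-SVP: within that allowance; without the median added the miss is 0.4 kcal/mol; this step is one of the 808 steps counted.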